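Which bonds have to be made and broken? Read them off the labels of `[CH2:9]=[N+:7]=[N-:2].C[C:8]1=[C:5](C)C(=O)OC1=O>>C[C@:8]12C(=O)OC(=O)[C@@:5]1(C)[N:2]=[N:7][CH2:9]2`: C9-C8 forms and N2-C5 forms, and neither of these two bonds exists on the left of the arrow.

As drawn, from left to right, this step is a 1,3-dipolar cycloaddition of a diazo compound to an alkene.

What else changes? C9-N7 drops to a single bond. C8-C5 drops to a single bond. N7-N2 is drawn as a double bond on both sides of the arrow. Nothing breaks outright as drawn: you count two new bonds and two drawn double bonds that become single.

Now look at the partners. The one on the left is diazomethane, a chain of three heavy atoms, C9, N7 and N2. C9 is the methylene carbon, with two hydrogens on it and a bond to N7. N7 bears the formal positive charge and N2 the formal negative charge. N2 is the end of the chain and carries no group at all.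

What does the other partner bring? It is dimethylmaleic anhydride, a cyclic anhydride whose five-membered ring holds four carbons and one oxygen. C8 and C5 are the two ring carbons joined by the double bond. What sits on them? Each carries one methyl group and each is bonded to one carbonyl carbon of the anhydride, and the ring oxygen bridges those two carbonyl carbons. You find no hydrogen on C8 or on C5.

Which end goes where? C9 bonds to C8, and N2 bonds to C5. Now read the right side of the arrow. C8 has four bonds to carbon: its methyl group, its carbonyl carbon, C5 and C9. C5 has its methyl group, its carbonyl carbon, C8 and N2. The anhydride ring is still there, with both carbonyl groups and the ring oxygen in place. A second ring shares the bond between C8 and C5 with it and runs on through C9, N7 and N2. C9 still has its two hydrogens, and the formal charges on N7 and N2 are gone. At the saddle point, the reacting atoms C9, N7, N2, C5 and C8 form a ring of five atoms.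

How far a bond has come means the share that it has made of its change in Wiberg bond order between the path's two ends; energies are electronic, at B3LYP-D3(BJ)/def2-SVP, in the gas phase, counted from the complex of the two partners. 16.1 kcal/mol up to the saddle point, -17.6 kcal/mol from end to end of the path. The saddle point in numbers: C9-C8 2.14 Å (bond order 0.39) and N2-C5 2.33 Å (bond order 0.26). On the mean the two forming bonds have come 34% of their way at the saddle point; the 657 steps of its class computed alike show a median of 34%, eight of ten between 27% and 39%: this step lies inside that span. Of these steps the half with a reaction energy of -23.3 kcal/mol or under has its saddle points at a median of 32%, the other half at 37%: in this class the bonds have come less far at the saddle points of the more downhill steps; this step is of the less downhill half. Its class beside two others computed alike, in the order of their median reaction energies; each gives that median and the median of how far the bonds have come at the saddle points: a 1,3-dipolar cycloaddition of a nitrile ylide to an alkyne, 46 steps: -91.5 kcal/mol, 16%; this step's class, 657 steps: -23.3 kcal/mol, 34%; a Diels-Alder reaction of an azine with an alkene, 210 steps: -7.0 kcal/mol, 42%. In this step's class the bonds have come within 7 points of the class's median in eight of ten or more of the steps: so much to allow for on a next step of the class; less far the more downhill that next step is. For steps of this kind the more reliable ωB97M-V/def2-TZVP puts the reaction energy about 8 kcal/mol lower than B3LYP-D3(BJ)/def2-SVP does, which would make it about -26 kcal/mol for this step. At ωB97M-V/def2-TZVP the median reaction energy for this step's class would be about -31 kcal/mol in place of -23.3 kcal/mol. At ωB97M-V/def2-TZVP the median reaction energy for the Diels-Alder reaction of an azine with an alkene would be about -13 kcal/mol in place of -7.0 kcal/mol.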